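`CC(=O)[C:7]#[N+:2][O-:3].C[C:4](C)=[CH2:6]`

An acetyl group sits on C7, the carbon end of the nitrile oxide, and two methyl groups sit on C4 of the alkene, whose other carbon, C6, is a methylene end: `CC(=O)[C:7]#[N+:2][O-:3].C[C:4](C)=[CH2:6]>>CC(=O)[C:7]1=[N:2][O:3][C:4](C)(C)[CH2:6]1`. The step drawn here, read from left to right, is a 1,3-dipolar cycloaddition of a nitrile oxide to an alkene. The left side holds two molecules. In `CC(=O)[C:7]#[N+:2][O-:3]`, C7 is triple-bonded to N2, N2 bears a formal positive charge, and O3, bonded to N2 alone, bears a formal negative charge. The partner, `[CH2:6]=[C:4](C)C`, is the alkene, with a double bond between C6 and C4. The right side holds one neutral molecule, `CC(=O)[C:7]1=[N:2][O:3][C:4](C)(C)[CH2:6]1`, built on a five-membered ring of C7, N2, O3, C4 and C6. Two bonds are new on the product side. C7-C6 forms, joining the carbon that bears the acetyl group to the methylene end. O3-C4 forms and closes the ring, placing the oxygen on the carbon that bears the two methyl groups. C6-C4 drops to a single bond. C7-N2, triple on the left, is drawn double on the right. The formal charges on N2 and O3 are gone. The geometries come from B3LYP-D3(BJ)/def2-SVP and stay the same at both levels; electronic energies in the gas phase are used throughout; by reaction energy is meant the difference between the separate, relaxed molecules of the two sides. For this step the calculation gives a reaction energy of -50.3 kcal/mol at B3LYP-D3(BJ)/def2-SVP and of -57.2 kcal/mol at ωB97M-V/def2-TZVP; that is a shift of -6.9 kcal/mol. Over 1,539 counted steps of this class, the same change of level shifts the reaction energy by -7.2 kcal/mol in the median, by -9.6 kcal/mol to -5.8 kcal/mol in eight of ten; this step, one of those counted, lies inside that span. Given a further step of the class, take 7.2 kcal/mol off its reaction energy at B3LYP-D3(BJ)/def2-SVP to estimate the one at ωB97M-V/def2-TZVP; the margin is 2.4 kcal/mol, that span's farthest reach from its median; what the margin covers is the shift's spread among the counted steps, not the error of either level. Applied to this step, the rule turns -50.3 kcal/mol into -57.5 kcal/mol (less 7.2 kcal/mol); at ωB97M-V/def2-TZVP the calculation gives -57.2 kcal/mol, a gap of 0.3 kcal/mol, inside the margin.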